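`COC[C:8]1=[CH:11][C@H:9]2[CH2:6][CH2:5][C@@H:10]1[C:3](C#N)=[C:4]2C#N>>COC[c:8]1[cH:11][cH:9][c:4](C#N)[c:3](C#N)[cH:10]1.[CH2:6]=[CH2:5]`

`CC(=O)N(C)[C:8]1=[CH:11][C@@H:9]2[CH2:6][CH2:5][C@H:10]1[C:3](C#N)=[C:4]2C#N>>CC(=O)N(C)[c:8]1[cH:11][cH:9][c:4](C#N)[c:3](C#N)[cH:10]1.[CH2:6]=[CH2:5]`

One class holds both reactions shown: taken from left to right as drawn, either one is a retro-Diels-Alder loss of an alkene from a bicyclooctadiene to an arene.

The methoxymethyl member and the acetyl(methyl)amino member share one frame on the left-hand side: a single bicyclic molecule with bridgehead carbons C9 and C10. Three bridges join these two carbons: the alkene carbons C8 and C11, the alkene carbons C3 and C4 with a cyano group on each, and the two methylene carbons C5 and C6. On the right-hand side of each reaction stand two molecules: ethene and a six-membered arene ring. The ring runs C8, C11, C9, C4, C3, C10, and the ethene is C5 and C6.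

Two bonds are gone on the right: C9-C6 and C10-C5. C5-C6 rises to a double bond, the one in ethene. The bonds C9-C11, C9-C4, C8-C10 and C10-C3, single on the left, are ring bonds of the arene on the right. So are C11-C8 and C3-C4, double on the left.

The one change between the members is the group on C8. The methoxymethyl member has a methoxymethyl group, bonded through its methylene carbon. The acetyl(methyl)amino member has a nitrogen bearing a methyl and an acetyl group. On both sides the group stands on C8, an atom of the ring bonds C8-C10 and C11-C8. It is next to C10, whose bond to C5 is broken, and C9, the other bridgehead, is two bonds from C8.

A reaction energy is, for both members, the difference between the separate, relaxed molecules of the two sides, left-hand side subtracted from right-hand side; what is compared throughout is the reaction energy at B3LYP-D3(BJ)/def2-SVP in the gas phase; the structures of reactants and products were optimised once, at B3LYP-D3(BJ)/def2-SVP, and their harmonic frequencies come from that level too; reaction energies are ranked with their signs, the more negative being the lower, and not ranked at 1.0 kcal/mol or less apart; the conditions behind a free energy are an ideal gas at 1 atm for each molecule, and 298.15 K; both reactions split one molecule into two; the entropy gained with the new free motion enters only the free energy, with a minus sign.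

For the reaction energy in electronic energy the calculation returns 5.0 kcal/mol for the methoxymethyl member and 6.3 kcal/mol for the acetyl(methyl)amino member: a difference of 1.3 kcal/mol, and the methoxymethyl member lies lower.

The methoxymethyl member's reaction energy in free energy amounts to -11.8 kcal/mol, the acetyl(methyl)amino member's to -10.6 kcal/mol: a difference of 1.2 kcal/mol, and the methoxymethyl member lies lower.

The difference, the acetyl(methyl)amino member's reaction energy less the methoxymethyl member's, is what a formal exchange would cost or give: the acetyl(methyl)amino member's reaction forwards together with the methoxymethyl member's backwards.

As the kind of energy changes, the methoxymethyl member's reaction energy shifts by -16.8 kcal/mol, the acetyl(methyl)amino member's by -16.9 kcal/mol; the difference was +1.3 kcal/mol and becomes +1.2 kcal/mol: a change of 0.1 kcal/mol.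

Within the class (62 counted pairs from 62 reactions), the median sizes are 16.3 kcal/mol for the shift of a reaction energy and 0.2 kcal/mol for the change of a difference; in eight pairs out of ten the change stays at 0.6 kcal/mol or less; of 26 pairs with a lower member in electronic energy, that member is still the lower in free energy in 24, the other one in none, and the call is too close in 2; this pair is part of that count.

Looking ahead to the next pair of this class, take the difference in free energy to be its value in electronic energy: within 0.6 kcal/mol of that value eight times out of ten; the ranking is kept in 24 of 26 ranked pairs; single reaction energies are shifted at least twice as much, 16.3 kcal/mol against 0.2 kcal/mol in the median; the counts compare one setting with the other and give no verdict on the harmonic treatment.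

Carried over unchanged, this pair's difference would be off by 0.1 kcal/mol, within the 0.6 kcal/mol allowed; the ranking is the same both times: the methoxymethyl member lies lower in electronic energy and in free energy.

How often such an estimate holds was counted on some computed cases of the class; for further cases it may hold less often.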